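Every bond stays put through this step, and each atom keeps its neighbours from start to end: `[CH2:2]1[CH2:3][N:4](c2ncnc3c2cc(OC)c(c3)OC)[CH2:5][CH2:6][N:1]1C(=C(C#N)C#N)NCc1ccc(cc1)Cl`. What happens here is a piperazine ring moving out of its chair. The ring runs N1-C2-C3-N4-C5-C6 and closes back on N1, and the atoms to follow are the path C3-C2-N1-C6-C5-N4. Energies and coordinates were produced by a neural network potential named OrbMol v2. C2, C3, C5 and C6 are plain methylene carbons, with nothing on them beyond hydrogens, and all the decoration hangs on the ring nitrogens, which face each other across the ring. N4 is bonded to a dimethoxyquinazoline, a benzene ring fused to a pyrimidine ring. N1 is bonded to a carbon that also holds a para-chlorobenzylamino group and is double-bonded to a dicyano-bearing carbon. Both of these groups ride along on their nitrogens while the ring carbons do the folding. Questions before reading on: what shape waits on the far side of the step? Does each ring nitrogen stay pyramidal or go flat on the way over? What does the trip cost, in each direction? The ring begins as a chair and ends as a twist-boat. The sum of the three bond angles at N4 moves from about 345° through 359° at the saddle point to about 340°. The angle sum at N1 reads 360° at the transition state, against about 360° in the chair and about 360° in the twist-boat. The potential approximates ωB97M-V with def2-TZVPD. Now for the energies along this same path. The scale is gas-phase electronic energy, from the starting form. The ring passes over a saddle point 10.7 kcal/mol above the start. The path began from one starting conformer. The step ends 4.3 kcal/mol above its start. The twist-boat then faces a barrier of 6.4 kcal/mol for the way back. Other ways out of this chair, and the other chair, were not computed.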